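The groups at the reacting atoms can be read from the drawn step: `COC(=O)[C@@:1]12[N:10]=[N:7][C@@H:2]([N:6]=[N:4]1)[C:5](C)=[C:8]2CO>>COC(=O)[c:1]1[n:10][n:7][cH:2][c:5](C)[c:8]1CO.[N:6]#[N:4]`.

The step drawn here, read from left to right, is a retro-Diels-Alder loss of dinitrogen from the bicyclic adduct of an azine and an alkyne.

What sits on the reacting atoms? The ester group stands on C1 and a hydrogen atom on C2. A bridge with the carbon-carbon double bond C8-C5 links these two atoms. It has a hydroxymethyl group on C8, the carbon next to C1, and a methyl group on C5, the carbon next to C2.

What is the reactant as a whole? C1 and C2 are the two bridgehead atoms of one bicycle, and both are stereocentres as drawn. Three bridges of two atoms each span them: C8 and C5, N10 and N7, N4 and N6. Each of the two nitrogen bridges is drawn with a nitrogen-nitrogen double bond.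

Which bonds are gone? C1-N4 breaks and N6-C2 breaks, and the stereocentres at C1 and C2 are lost in the same step. No bond appears between atoms that are unbonded in the reactant.

What stands on the product side? There are two molecules. N4 and N6 leave as dinitrogen, and N4-N6 rises from a double to a triple bond. C1, N10, N7, C2, C5 and C8 make up the other molecule, a six-membered ring drawn as aromatic, with its two nitrogen atoms adjacent.

What becomes of the bonds of that ring? C1-N10, C1-C8, C2-N7 and C2-C5, single in the reactant, gain double-bond character. N7-N10 and C8-C5, double in the reactant, lose double-bond character.

The level is B3LYP-D3(BJ)/def2-SVP in the gas phase, for geometries and harmonic frequencies too; throughout this class one molecule becomes two; both reaction energies are taken between the separate, relaxed molecules of the two sides, the reactant side's energy being taken off the product side's; each species counts as an ideal gas at 1 atm, 298.15 K.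

This step's reaction energy: -61.8 kcal/mol in electronic energy, -74.3 kcal/mol in free energy; the correction is -12.5 kcal/mol.

By itself the entropy term is -11.9 kcal/mol: each of the two products has translation and rotation of its own, where the one reactant had a single share; the rest of the correction, -0.6 kcal/mol, is zero-point energy and thermal enthalpy.

Whatever the class, over 8,144 computed steps in which one molecule becomes two, the largest with 24 non-hydrogen atoms, -15.1 kcal/mol is the median correction, and from -17.1 kcal/mol to -13.3 kcal/mol lie four in five; for a similar step of a class not counted here: take 15.1 kcal/mol off its electronic reaction energy; margin 2.0 kcal/mol. That margin comes from the steps counted, most of which lose a small molecule, and does not hold for every class: many steps that split a molecule take off about 18 kcal/mol.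

In this class by itself 44 steps are counted: a median correction of -13.4 kcal/mol, with four in five from -14.2 kcal/mol to -13.1 kcal/mol; this step's own correction lies over that range.

Knowing the class sharpens the estimate: take 13.4 kcal/mol off the electronic reaction energy of a further step to reach the one in free energy, margin 0.8 kcal/mol (how far that range reaches from its median); the two margins come from how far the corrections scatter; the error of the level itself is in neither.

For this step the coarser estimate is -76.9 kcal/mol, the computed value -74.3 kcal/mol: 2.6 kcal/mol away, outside the coarser rule's margin of 2.0 kcal/mol.

The class's rule yields -61.8 kcal/mol less 13.4 kcal/mol, that is -75.2 kcal/mol, and leaves 0.9 kcal/mol to the computed -74.3 kcal/mol: outside the class's margin of 0.8 kcal/mol; the nearer estimate is the class's.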